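In `N#C[C:8]1=[CH:7]C[CH:3]=[CH:6]1.C[CH:4]=[O:2]>>C[C@@H:4]1[C@@H:3]2C[C@@H:7]([C:8](C#N)=[CH:6]2)[O:2]1`, a cyano group sits on C8, directly bonded to the reacting carbon C7, and a methyl group sits on the carbonyl carbon C4. The step drawn here, read from left to right, is a hetero-Diels-Alder reaction of a diene with a heterodienophile. The diene is a five-membered carbon ring with two double bonds, C8-C7 and C3-C6, linked through the single bond C6-C8; an unlabelled methylene carbon closes the ring between C7 and C3. The ends of the diene are therefore C7 and C3, each bearing one hydrogen. Its inner carbons are C8, which carries the cyano group, and C6, which carries one hydrogen. The cyano group thus stands on an inner carbon of the diene, one bond from the end C7 and two bonds from the end C3. The heterodienophile is acetaldehyde, whose double bond C4-O2 joins the oxygen to a carbon bearing a methyl group and one hydrogen. Two bonds form in this step: C3-C4 joins one end of the diene to the carbonyl carbon, and C7-O2 joins the other end to the oxygen. In the same step, C4-O2, C8-C7 and C3-C6 each drop to a single bond, and C6-C8 rises to a double bond. The product is a bicyclic ether: O2 links C7 to C4, the methylene carbon bridges C3 and C7, and the new double bond C6-C8 carries the cyano group at C8. Both barriers are electronic energies in the gas phase, counted from the separated molecules, on geometries from B3LYP-D3(BJ)/def2-SVP. This step's numbers are for its exo transition state, which lies above the endo one. -6.7 kcal/mol: by so much this step's barrier moves from B3LYP/def2-SVP, 26.3 kcal/mol, to B3LYP-D3(BJ)/def2-SVP, 19.6 kcal/mol. The class's own record, 638 steps computed alike: a median move of -7.2 kcal/mol, eight of ten from -8.9 kcal/mol to -6.0 kcal/mol: this step lies inside that span. What to allow for on a next step of this class computed alike: 1.7 kcal/mol around the barrier at B3LYP/def2-SVP with the class's median added, as in eight of ten or more of these steps. For this step too the sum came within the allowance: 19.1 kcal/mol, 0.5 kcal/mol from its barrier at B3LYP-D3(BJ)/def2-SVP.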